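What can be read off the structures before anything is computed? The fluoro member is drawn as `F[C:8]([CH:6]=[CH2:5])=[CH2:1].Fc1cccc(C[CH:7]=[O:2])c1>>Fc1cccc(C[C@@H:7]2[CH2:1][C:8](F)=[CH:6][CH2:5][O:2]2)c1`. The methyl member uses the partner `[CH2:5]=[CH:6][C:8](=[CH2:1])C` and the same aldehyde, `[O:2]=[CH:7]Cc1cccc(F)c1`. C1-C7 and C5-O2 are the two bonds that form, and a ring closes. C8-C6 rises to a double bond. C1-C8 drops to a single bond, C6-C5 drops to a single bond, and C7-O2 drops to a single bond. The one varied group, fluorine or methyl, stands on C8. That atom forms neither new bond, but it is bonded to C1, which does.

What could one say from this drawing alone? The forecaster pictured the carbonyl as the electron-poor partner and the diene as the electron-rich one. The barrier should fall as the diene gains electron density, especially at C1. The forecaster reasoned that a methyl group on C8 would raise the occupied orbital of the diene and place extra density on C1. The forecaster argued that fluorine would push some density toward C1 through its lone pairs, but that its inductive pull would lower the occupied orbital and cancel part of that help. The forecaster concluded that the methyl member should have the lower barrier, and it judged how wide the gap would be.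

Only a calculation can test an argument of this kind, and its terms have to be fixed. The setting, unless another is named: electronic energy, ωB97M-V/def2-TZVP//B3LYP-D3(BJ)/def2-SVP, the gas phase, with a barrier measured from the separated molecules. On the order of the two members, the blind forecast that the methyl member would have the lower barrier does not hold: the barrier in electronic energy above the separated molecules at ωB97M-V/def2-TZVP//B3LYP-D3(BJ)/def2-SVP in the gas phase for the fluoro member, 22.4 kcal/mol, is lower than that for the methyl member, 24.6 kcal/mol. The blind forecast of 2.0 kcal/mol for the gap by which the methyl member would lie below the other, both barriers taken in electronic energy above the separated molecules at ωB97M-V/def2-TZVP//B3LYP-D3(BJ)/def2-SVP in the gas phase, came out 4.2 kcal/mol too large. As a single figure, the barrier in electronic energy above the separated molecules at ωB97M-V/def2-TZVP//B3LYP-D3(BJ)/def2-SVP in the gas phase of the fluoro member lies 2.2 kcal/mol below that of the methyl member.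

Does the gap belong to one level of theory alone? The barrier in electronic energy above the separated molecules at B3LYP-D3(BJ)/def2-SVP in the gas phase for the fluoro member, 16.3 kcal/mol, is lower than that for the methyl member, 18.6 kcal/mol.

Might the two products account for it, then? Where the step ends has to be checked. The reaction energy in electronic energy between the separate, relaxed molecules of the two sides at ωB97M-V/def2-TZVP//B3LYP-D3(BJ)/def2-SVP in the gas phase for the methyl member, -29.2 kcal/mol, and that for the fluoro member, -28.6 kcal/mol, are about the same.

That leaves the transition states, where the reacting atoms form a ring of six atoms, endo in both members. Bond orders are Wiberg bond orders in the IAO basis and charges are IAO charges, at B3LYP-D3(BJ)/def2-SVP. How far have the forming bonds come, and what do the atoms C5, C7 and O2 carry? The two members are about the same in the mean share of their change in bond order that the two forming bonds have made, the charge on C5, the charge on C7, the charge on O2 and the synchronicity, all at the transition state. The transition state is central in both members.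

One reacting atom remains to be examined: C1, the neighbour of the varied group. At this atom, the charge on C1 at the transition state of the fluoro member, -0.34 e, is more negative than that at the transition state of the methyl member, -0.30 e.

Does the charge on C1 at the transition state go along with the barrier here?

In this pair the lower barrier in electronic energy above the separated molecules at ωB97M-V/def2-TZVP//B3LYP-D3(BJ)/def2-SVP in the gas phase goes with the more negative charge on C1 at the transition state.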